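We begin at the reactant end of the path, with two molecules side by side on the board, and we write the step out with its labels: `C[N:1]=[C:2]=Nc1ccc(C#N)cc1.[O:7]=[CH:6][OH:5]>>C[NH:1]/[C:2](=N/c1ccc(C#N)cc1)[O:7][CH:6]=[O:5]`. Let us read the left side atom by atom. N1 carries a methyl group and is double-bonded to C2. C2 is the carbon in the middle, with a second double bond to the nitrogen that bears the benzene ring, and that ring has a cyano group para to this nitrogen. In the acid, C6 carries one hydrogen, O7 is double-bonded to C6, and O5 is single-bonded to C6 and holds H5.

As drawn, from left to right, this step is an addition of a carboxylic acid to a carbodiimide over a ring of six, giving the O-acylisourea.

Now we compare the two sides of the arrow. On the right, the former H5 is on N1 and O7 is joined to C2. So N1-H5 forms, C2-O7 forms and O5-H5 breaks: two bonds form and one breaks. The drawing shows further changes. N1-C2 drops to a single bond. C6-O5 rises to a double bond. O7-C6 drops to a single bond. The ring and the cyano group stand alike on both sides.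

What we have on the board is a list of bonds; what we lack is the height of the climb and the order of the changes. To follow the path we fix our terms. Energies are given in electronic energy at B3LYP-D3(BJ)/def2-SVP in the gas phase and a barrier is counted from the complex of the two partners, unless something else is named. The bond orders are of Wiberg's kind, in the IAO basis and the charges are IAO charges.

We keep our eyes on H5, on N1 and O5, and on the pair C2 and O7: 24% into the stretch of the path in which the bonds change, the electronic energy at B3LYP-D3(BJ)/def2-SVP in the gas phase stands at 9.1 kcal/mol above the complex of the two partners; N1-H5 is 1.54 Å long (bond order 0.22), C2-O7 is 2.30 Å long (0.08), O5-H5 is 1.03 Å long (0.64).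

Where does the transition state lie? The transition state lies at 43% of the stretch of the path in which the bonds change.

How high does it stand? The calculation gives a 15.1 kcal/mol barrier at B3LYP-D3(BJ)/def2-SVP in the gas phase, in electronic energy, above the complex of the two partners. Right beside that stands an 18.0 kcal/mol barrier at ωB97M-V/def2-TZVP//B3LYP-D3(BJ)/def2-SVP in the gas phase, in electronic energy, above the complex of the two partners.

How far have the forming and breaking bonds come at that point? The three forming and breaking bonds have made 45% of their change in bond order at the transition state, on average: by that measure (under 40% early, over 60% late) it is central; where it lies on the way, in per cent of the stretch, is another measure.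

And do the bonds change together or one after the other? Along the path C2-O7 lags behind N1-H5, and along the path O5-H5 and N1-H5 change together. In positions on the path, N1-H5 is half changed at 41% of the stretch of the path in which the bonds change, O5-H5 is half changed at 41% of that stretch and C2-O7 is half changed at 62% of that stretch. The path has a single stage.

Now we turn to C2-O7 and to H5 between N1 and O5: 100% into the stretch of the path in which the bonds change, the electronic energy at B3LYP-D3(BJ)/def2-SVP in the gas phase stands at 2.9 kcal/mol below the complex of the two partners; N1-H5 is 1.02 Å long (bond order 0.81), C2-O7 is 1.45 Å long (0.86), O5-H5 is 1.73 Å long (0.08).

At 100% of that stretch the path is not yet at its end: the energy there lies 5.2 kcal/mol above the minimum at the product end of the path. The step comes with a -8.1 kcal/mol reaction energy at B3LYP-D3(BJ)/def2-SVP in the gas phase, in electronic energy, between the minima at the two ends of the path.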